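What does the step `c1ccc(C[C:3](=[O+:5][O-:2])[CH2:9]c2ccccn2)nc1>>c1ccc(C/[C:3]([O:5][OH:2])=[CH:9]/c2ccccn2)nc1` do to its bonds, and what barrier does it have in the calculation?

The bond H9-O2 has to be made and the bond H9-C9 has to be broken. The step drawn here, read from left to right, is a 1,4-shift of a hydrogen from the syn alkyl group of a carbonyl oxide to its end oxygen. The reactant is a carbonyl oxide whose carbonyl carbon, C3, is double-bonded to O5; O5 carries the formal positive charge and is bound to O2, the end oxygen, which carries the formal negative charge. C3 bears two identical arms, each a methylene group joined to a pyridine ring at the ring carbon next to the ring nitrogen. The methylene carbon of one arm is C9, and it holds H9 and a second hydrogen besides its pyridine ring. As drawn, the chain runs H9, C9, C3, O5, O2, with H9 at one end and O2 at the other. In the same step C9-C3 rises to a double bond and C3-O5 drops to a single bond. The product is an alkene and a hydroperoxide with no formal charges: the former H9 now sits on O2, C3 bears O5 and the remaining methylene arm, and C9 bears one hydrogen and its pyridine ring.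

Geometries from B3LYP-D3(BJ)/def2-SVP; on them electronic energies in the gas phase, barriers from the reactant at its lowest located minimum. Between B3LYP-D3(BJ)/def2-SVP and B3LYP-D3(BJ)/def2-TZVP this step's barrier moves by +1.9 kcal/mol: from 19.0 kcal/mol to 20.9 kcal/mol. The moves of 63 steps computed alike in its class have the median +1.4 kcal/mol; eight of ten of those steps lie between +0.6 kcal/mol and +1.8 kcal/mol: this step lies over the upper end of that span. For a next step of this class computed alike, add the class's median to its barrier at B3LYP-D3(BJ)/def2-SVP and allow 0.8 kcal/mol either way for the barrier at B3LYP-D3(BJ)/def2-TZVP: among the steps counted the allowance covered eight of ten or more. Taken as it is, this step's barrier at B3LYP-D3(BJ)/def2-SVP misses the one at B3LYP-D3(BJ)/def2-TZVP by 1.9 kcal/mol; adding the median gives 20.4 kcal/mol and leaves 0.5 kcal/mol: within the allowance; that allowance is the span's longer side from the median: a step can lie beyond the end nearer the median and within the allowance. This step is one of the 63 steps counted.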